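Put your finger on the pyrazole ring at the far end of `O=c1c(-n2cccn2)n[c:2]([Cl:6])[c:1](-[c:3]2[c:8]([F:7])cc(F)c[c:9]2[F:4])[n:5]1C1CCCC[CH2:10]1`, case A. That ring hangs by its nitrogen on a pyrazinone ring, at the carbon beside the carbonyl group. Walk on around the ring through the next ring nitrogen to C2, step to C1, and you stand at the moving part, the bond C1-C3, which carries a trifluorophenyl ring.

Now take `Cn1c[c:22]([C@@H:15](N2C=CNC2)[c:20]2ccccc2)[c:12](-[c:19]2[cH:13]cc(Cl)c[c:17]2[Cl:21])[cH:14]1`, case B, and start at its phenyl ring. That ring sits on C15, a carbon that also holds H15 and a dihydroimidazole ring attached through nitrogen. From C15 you step to C22 of a pyrrole ring with a methyl group on its nitrogen, then to C12, and there you reach the moving part, the bond C19-C12, which carries a dichlorophenyl ring.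

OrbMol v2 (a neural network potential) yielded both energies and geometries. Keep both drawings in front of you. What do the two moving parts share? Each shows a biaryl-type turn through the plane. What sets them apart? Read the neighbours of each axis. Next to the axis of case A, N5 bears a branched alkyl carbon, C2 bears a chlorine, C9 bears a fluorine and C8 bears a fluorine. Next to the axis of case B, C17 bears a chlorine, C13 bears a hydrogen, C22 bears a branched alkyl carbon and C14 bears a hydrogen.

Follow case A first. Which atoms meet on the way through? At the transition state C2 of case A faces C9 and N5 faces C8. How far does the turn go? In the first minimum the angle between the two ring planes of case A is about 85°, at the saddle point 4°, in the second minimum about 80°. At the saddle point the dihedral angle C2-C1-C3-C8 of case A comes to -172°. What happens at those meeting points? At the saddle point, where C2 of case A meets C9, Cl6···F4 is down to 2.64 Å. Where N5 of case A passes C8, H10···F7 closes to 2.25 Å at the saddle point. C1-C3 of case A stays at 1.48 Å throughout. And the energy? Barriers start from the first minimum, in gas-phase electronic energy. You face a climb of 34.1 kcal/mol to the saddle point for case A. Each barrier comes from one starting conformer only. The end of case A lies at 0.0 kcal/mol against the start, which counts as level. The potential approximates ωB97M-V/def2-TZVPD.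

Now walk case B through its turn. In the flat form of case B C17 lines up with C14, and C13 with C22. The twist of one ring against the other of case B is about 60° in the first minimum, 2° in the transition structure and about 60° in the second minimum. At the saddle point, where C17 of case B meets C14, Cl21···H14 is down to 2.40 Å. On the edge where C13 of case B faces C22, the closest contact at the transition state is H13···H15 at 1.94 Å. At the saddle point the angle C19-C12-C22 of case B comes to 128°; it is 126° in the first minimum and 126° in the second minimum. Does anything else move? At the transition state the dihedral angle C12-C22-C15-C20 of case B comes to -69°. C22-C15 of case B turns as well on the way. The energy profile gives you a barrier of 7.5 kcal/mol for case B, and you also read off a barrier of 5.2 kcal/mol for the way back of case B. The step of case B ends 2.3 kcal/mol above its start.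

How do the two compare? From case B to case A the barrier goes up by 26.6 kcal/mol. Look once again at the outer groups: cyclohexyl and pyrazole in case A, phenyl and methyl in case B. The molecules differ in more than the groups beside the axis. Each value you have read belongs to the single path you just walked. A single transition state was located per molecule, and more may exist.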